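Two small rings sharing an edge: the forecaster thought of that before anything else. I write the reactant down as `C[C:1]12C[C:2]1(N)[C:9](N)(N)[NH:8]2` and the product as `[H]/[N:8]=[C:1](/C)C[C:2](N)=[C:9](N)N`, and I commit to the bookkeeping before I go on.

C1, C2, C9 and N8 make a ring of four atoms. C1 and C2 also belong to a ring of three atoms, closed by a methylene carbon. C1 bears a methyl group. C2 bears one amino group. C9 bears two amino groups. N8 bears one hydrogen.

Now the changes. C2-C1 breaks. C9-N8 breaks. In the product C9-C2 rises to a double bond. C1-N8 rises to a double bond as well. The product is one open chain, with both rings gone.

Next, the forecast. The forecaster reasoned that the edge shared by the two rings was the weakest bond present. It reasoned that opening this edge would release both rings at once. The forecaster expected this edge to be largely broken at the transition state, with its two carbons stretched well apart. The amino groups on C9 were thought to support positive character there. The forecaster argued that this support would let the bond between C9 and the ring nitrogen wait until the new double bond could form. That bond was expected to be only moderately elongated at the transition state. With one bond advanced and the other not, the forecaster judged that the transition state would be central. For the height, the forecaster reasoned that the amino groups should bring the barrier down. It thought that the need to align the opening of the two rings would keep the barrier from becoming small.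

Now the saddle point itself. I look at the geometry of the ring of four. The calculation gives 1.55 Å for C2-C1 and 2.45 Å for C9-N8 at the transition state.

Lengths are one measure. I want a second one. A word on terms: by bond order is meant the Wiberg bond order in the IAO basis, by charge the IAO charge, at B3LYP-D3(BJ)/def2-SVP on the data set's geometries. The calculation gives a C2-C1 bond order of 0.82 at the transition state and a C9-N8 bond order of 0.14. On how far each has come: C2-C1 stands at 7% of its change in bond order, and C9-N8 stands at 85% of its change in bond order. At the transition state, C9-N8 is further along than C2-C1. For the pair as a whole, on average the two breaking bonds stand at 46% of their change in bond order at the transition state.

What about the two bonds that gain order? The calculation gives a C9-C2 bond order of 1.00 and a C1-N8 bond order of 1.20.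

Where does the charge sit? The calculation puts 0.37 e on C9 and -0.82 e on N8.

Now I need energies. The convention comes here: what follows is electronic energy at B3LYP-D3/TZVP in the gas phase wherever nothing else is named, with each barrier counted from the reactant as the data set optimised it on its own. The saddle point and the energies, at B3LYP-D3/TZVP, come from the RGD1 data set, which assigned the saddle point to this reaction with a trained classifier and reports no path followed from it at a DFT level; ours, on the data set's geometries, are the bond orders and charges, at B3LYP-D3(BJ)/def2-SVP. The data set lists this step in the opposite direction: the side told here as the reactant is the one that it lists as the product, and the barrier told here is counted from the data set's own energies of the saddle point and of that side.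

How high is the climb? The calculation gives a barrier of 28.4 kcal/mol in electronic energy at B3LYP-D3/TZVP in the gas phase (above the reactant as the data set optimised it on its own).

What does the opening yield? The calculation gives a -33.3 kcal/mol reaction energy in electronic energy at B3LYP-D3/TZVP in the gas phase (between the molecules of the two sides, each as the data set optimised it on its own).

And the way back? The calculation gives a reverse barrier in electronic energy at B3LYP-D3/TZVP in the gas phase (above the product as the data set optimised it on its own) that comes to 61.6 kcal/mol.

Now the verdicts, item by item. On the shared edge: the blind forecast of 2.15 Å for C2-C1 at the transition state is 0.60 Å longer than the calculated value. On the bond from C9 to the ring nitrogen: the forecast of 1.75 Å for C9-N8 is 0.70 Å shorter than the calculated value. On the position of the transition state: the blind forecast that the transition state would be central holds: the transition state is central. On the barrier: the blind forecast of 27.0 kcal/mol for the barrier in electronic energy at B3LYP-D3/TZVP in the gas phase (above the reactant as the data set optimised it on its own) lies 1.4 kcal/mol under the calculated value and counts as a hit.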